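Notes for later, on a hydrogen that changes carbons. The reaction as drawn: `[H]/N=[CH:6]\[C:7](N)=[C:3]=N>>[H]/N=[CH:3]/[C:7](N)=[C:6]=N`.

Start at the reactant end of the path and simply read the left side. H6 sits on C6. C6 also has a double bond to a nitrogen and a single bond to C7. C7 carries an amino group and has a double bond to C3, and C3 has a double bond to a second nitrogen. So the backbone is a chain of three carbons, with C7 in the middle and a nitrogen on each outer carbon.

Now the right side. The former H6 sits on C3, and C3 has a single bond to C7. C6 has lost its hydrogen and is doubly bonded on both sides. The bonding patterns of the two outer carbons have swapped. Bond by bond: C3-H6 forms, C6-H6 breaks, C7-C6 rises to a double bond, and C7-C3 drops to a single bond. As drawn, the bonds from carbon to nitrogen stay as they are. The reacting atoms C6, C7, C3 and H6 make a ring of four atoms at the transition state.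

What is open? Where along the path does the transition state lie, how high is it, and do C6-H6 and C3-H6 change together or one after the other?

Conventions, once, for my own sake. What follows is electronic energy at B3LYP-D3(BJ)/def2-SVP in the gas phase wherever nothing else is named, with each barrier counted from the minimum at the reactant end of the path. Also, bond orders are Wiberg bond orders in the IAO basis.

On to the path. The atoms to watch are H6 and the two outer carbons it sits between. 27% into the stretch of the path in which the bonds change, the electronic energy at B3LYP-D3(BJ)/def2-SVP in the gas phase stands at 39.3 kcal/mol above the minimum at the reactant end of the path; C3-H6 is 1.73 Å long (bond order 0.11), C6-H6 is 1.17 Å long (0.76).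

Next, the saddle point. Where is it? The transition state lies at 52% of the stretch of the path in which the bonds change, and judged by how far the bond changes have come, the transition state is central. The same two distances around H6, now at the saddle point: 52% into the stretch of the path in which the bonds change, the electronic energy at B3LYP-D3(BJ)/def2-SVP in the gas phase stands at 50.3 kcal/mol above the minimum at the reactant end of the path; C3-H6 is 1.44 Å long (bond order 0.42), C6-H6 is 1.43 Å long (0.42).

How high is that saddle point? The climb comes out as a barrier in electronic energy above the minimum at the reactant end of the path at B3LYP-D3(BJ)/def2-SVP in the gas phase that comes to 50.3 kcal/mol, and beside it stands a barrier in electronic energy above the minimum at the reactant end of the path at ωB97M-V/def2-TZVP//B3LYP-D3(BJ)/def2-SVP in the gas phase that comes to 56.1 kcal/mol.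

And do the two bonds to H6 change together, or one after the other? C6-H6 reaches half of its change at 50% of the stretch of the path in which the bonds change, and C3-H6 reaches half of its change at 54% of that stretch. Along the path the bonds change in one stage.

Then over to the far side of the saddle point, with the eye on H6 and its two carbons again. 95% into the stretch of the path in which the bonds change, the electronic energy at B3LYP-D3(BJ)/def2-SVP in the gas phase stands at 27.9 kcal/mol above the minimum at the reactant end of the path; C3-H6 is 1.13 Å long (bond order 0.86), C6-H6 is 1.92 Å long (0.04). At 95% of that stretch the path is not yet at its end: the energy there lies 30.2 kcal/mol above the minimum at the product end of the path. The calculation finds a reaction energy in electronic energy between the minima at the two ends of the path at B3LYP-D3(BJ)/def2-SVP in the gas phase that comes to -2.3 kcal/mol.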